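The forecaster thought at once of the ketone attached to the ring double bond. The reaction as drawn is `C[C:7]1=[CH:4]CCCC1=O.FC(F)(F)[C:6](=[O:9])[O:5][OH:10]>>C[C@@:7]12C(=O)CCC[C@@H:4]1[O:10]2.FC(F)(F)[C:6]([OH:9])=[O:5]`. The step drawn here, read from left to right, is an epoxidation of an alkene by a peracid (the Prilezhaev reaction). Partner A is `C[C:7]1=[CH:4]CCCC1=O`, which bears C4 and C7, and partner B is `[O:9]=[C:6]([O:5][OH:10])C(F)(F)F`, which bears H10, O5, C6, O9 and O10.

In partner A, C7 carries the methyl group and the ketone carbon, while C4 carries one hydrogen. In partner B, the trifluoromethyl group stands on C6, C6 carries O9 and O5, and the peroxide link runs from O5 to O10, which holds H10. Reading the drawing, O10 must leave O5 and end up bonded to both C4 and C7, and H10 must move from O10 to O9.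

The forecaster expected that ketone to draw electron density out of the double bond and to push the barrier up. It reasoned that the methyl group on C7 should give some of that density back. The forecaster thought that the trifluoromethyl group should make the peroxide oxygen more electrophilic and lower the barrier. The forecaster concluded that the barrier should land somewhat above that of a plain trisubstituted alkene with this peracid. It reasoned that C4-O10 should still be long at the transition state, with bond formation only partly advanced. It expected O10-O5 to be clearly stretched and not yet broken. With that oxygen link stretched and the carbon-oxygen bonds still long, the forecaster judged the transition state to be central.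

Now the energies. Unless something else is named, an energy here is an electronic energy at ωB97M-V/def2-TZVP on geometries from B3LYP-D3(BJ)/def2-SVP in the gas phase and a barrier is counted from the separated molecules. Start with the whole step, where the calculation gives a reaction energy that comes to -52.0 kcal/mol between the separate, relaxed molecules of the two sides, in electronic energy at ωB97M-V/def2-TZVP//B3LYP-D3(BJ)/def2-SVP in the gas phase. The two partners can pair their orbitals in two ways. Partner A offers the HOMO of partner A at -6.6 eV at B3LYP-D3(BJ)/def2-SVP, and partner B offers the LUMO of partner B at -1.7 eV at B3LYP-D3(BJ)/def2-SVP. The gap from the HOMO of partner B to the LUMO of partner A at B3LYP-D3(BJ)/def2-SVP, 7.3 eV, is larger than the gap from the HOMO of partner A to the LUMO of partner B at B3LYP-D3(BJ)/def2-SVP, 5.0 eV.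

How high is the way to the product? Where the cost lands is seen by splitting the saddle point into its two partners: the 1.4 kcal/mol of electronic energy to distort partner A, the 23.9 kcal/mol of electronic energy to distort partner B and the electronic interaction energy of -18.9 kcal/mol between them add up to the barrier of 6.4 kcal/mol in electronic energy above the separated molecules at B3LYP-D3(BJ)/def2-SVP in the gas phase. The climb to the saddle point is a barrier that comes to 17.9 kcal/mol above the separated molecules, in electronic energy at ωB97M-V/def2-TZVP//B3LYP-D3(BJ)/def2-SVP in the gas phase. The blind forecast of 16.0 kcal/mol for the barrier in electronic energy above the separated molecules at ωB97M-V/def2-TZVP//B3LYP-D3(BJ)/def2-SVP in the gas phase came out 1.9 kcal/mol too low, which counts as a hit.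

Next, the shape of that saddle point, which carries a single imaginary frequency of 389i cm-1. The optimised structure has a C7-O10 distance of 2.15 Å at the transition state on the methyl-bearing carbon and a C4-O10 distance of 2.12 Å on its neighbour. The forecast of 2.02 Å for C4-O10 came out 0.10 Å too short, which counts as a hit.

The peroxide link goes from an O10-O5 distance of 1.42 Å at the reactant end of the path to an O10-O5 distance of 1.81 Å at the transition state. The forecast of 1.86 Å for O10-O5 came out 0.05 Å too long, which counts as a hit.

Around the hydrogen, the same structure shows an O10-H10 distance of 1.00 Å and an H10-O9 distance of 1.73 Å. Along the path H10-O9 and O10-H10 change together.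

Then the motion through the saddle point. Of the stretching of the several forming and breaking bonds in the imaginary mode, C7-O10 makes up 31%, and of the stretching of the several forming and breaking bonds in the imaginary mode, C4-O10 makes up 34%. For the peroxide link the same count says of the stretching of the several forming and breaking bonds in the imaginary mode, O10-O5 makes up 33%.

To say how far each bond has come, the next measure is bond order. Bond orders are Wiberg bond orders in the IAO basis and charges are IAO charges, at B3LYP-D3(BJ)/def2-SVP. The bond order of C7-O10 at the transition state, 0.24, and that of C4-O10, 0.27, are about the same. For the new bonds to carbon, C7-O10 has covered 26% of the way to its product bond order at the transition state, and C4-O10 has covered 30% of the way to its product bond order. The peroxide link tells its own part: O10-O5 has covered 45% of the way to its product bond order. For the proton, H10-O9 has covered 10% of the way to its product bond order, and O10-H10 has covered 4% of the way to its product bond order. On average the several forming and breaking bonds stand at 23% of their change in bond order. The blind forecast that the transition state would be central does not hold: the transition state is early.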